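We begin at the reactant end of the path, where every bond is still as drawn in `c1cncc(/[C:4](=[CH:3]\COC[CH:7]=[CH2:8])[CH:6]=[CH2:2])c1`. Let us put the whole step on the board: `c1cncc(/[C:4](=[CH:3]\COC[CH:7]=[CH2:8])[CH:6]=[CH2:2])c1>>c1cncc([C:4]2=[CH:6][CH2:2][CH2:8][C@@H:7]3COC[C@H:3]32)c1`. The step drawn here, read from left to right, is an intramolecular Diels-Alder reaction.

Now we read the left-hand side atom by atom. C4 carries the pyridine ring. It is double-bonded to C3 and single-bonded to C6, and C6 is double-bonded to C2, so the chain C3, C4, C6, C2 is the diene. C3 also carries a methylene group, which leads through an ether oxygen and a second methylene group to C7. C7 is double-bonded to C8, the terminal carbon, and that pair is the dienophile. Three atoms therefore link C3 to C7.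

Setting the two sides of the drawing next to each other, we see that two bonds form: C3-C7 forms, and C2-C8 forms. C3-C4 drops to a single bond, C6-C2 drops to a single bond, C7-C8 drops to a single bond, and C4-C6 rises to a double bond. The right-hand side holds a six-membered carbocycle with one double bond, and fused onto it a five-membered ring that contains the oxygen. C4 keeps the pyridine ring.

To follow this along the path, we need two conventions on the board. Unless something else is named, barriers are counted from the minimum at the reactant end of the path and given in electronic energy, in the gas phase, at B3LYP-D3(BJ)/def2-SVP. By bond order is meant the Wiberg bond order in the IAO basis, by charge the IAO charge. The path contains a stretch in which the bonds change, and we take it from its start. How far apart stand C3 and C7, and C2 and C8, near the start of that stretch, and what is the energy there? 1% of the way along the stretch of the path in which the bonds change, the electronic energy at B3LYP-D3(BJ)/def2-SVP in the gas phase lies 10.5 kcal/mol above the minimum at the reactant end of the path; C3-C7 measures 2.63 Å (bond order 0.06), C2-C8 measures 2.88 Å (0.05).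

Next we turn to the saddle point itself. Where does the transition state lie? The transition state lies at 48% of the stretch of the path in which the bonds change. How high is it? The climb comes out as a barrier of 19.1 kcal/mol at B3LYP-D3(BJ)/def2-SVP in the gas phase, in electronic energy, above the minimum at the reactant end of the path, and beside it stands a barrier of 24.6 kcal/mol at ωB97M-V/def2-TZVP//B3LYP-D3(BJ)/def2-SVP in the gas phase, in electronic energy, above the minimum at the reactant end of the path. Is this transition state early or late? Early or late is judged here by the bond orders: on average the two forming bonds have come 34% of their way at the transition state (early under 40%, late over 60%), which makes it early; the place on the way, in per cent of the stretch, is a second measure. The ring fusion at the transition state is trans, with C3-C7 as the bond at which the two rings meet. The path has a single stage.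

We turn again to C3-C7 and C2-C8, now on the product side of the transition state. 96% of the way along the stretch of the path in which the bonds change, the electronic energy at B3LYP-D3(BJ)/def2-SVP in the gas phase lies 22.0 kcal/mol below the minimum at the reactant end of the path; C3-C7 measures 1.65 Å (bond order 0.91), C2-C8 measures 1.72 Å (0.94). At 96% of that stretch the path is not yet at its end: the energy there lies 15.8 kcal/mol above the minimum at the product end of the path. The whole path comes to a -37.8 kcal/mol reaction energy at B3LYP-D3(BJ)/def2-SVP in the gas phase, in electronic energy, between the minima at the two ends of the path.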